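The forecaster thought first of a four-membered ring of reacting atoms, and it expected such an arrangement to be costly to reach. The reactant is `C=C(C=O)C(C)(C)O`, written with labels as `C=[C:1]([CH:9]=O)[C:6](C)(C)[OH:2]`. As drawn, the vinylic carbon C1 carries the formyl carbon C9 and the carbon C6, and C6 in turn bears two methyl groups and the hydroxyl oxygen O2. The products are `C=[C:1]=[C:6](C)C` and `O=[CH:9][OH:2]`. Setting the drawings side by side, C9-O2 forms, C1-C9 breaks and C6-O2 breaks, while C6-C1 rises to a double bond.

On the barrier, the forecaster reasoned that the overlap of orbitals in so small a ring would be poor. It reasoned further that two strong sigma bonds would have to be given up and that a cumulated diene would have to be made. Some relief was expected from the nature of C6. The forecaster argued that a tertiary carbon next to a double bond should tolerate positive charge, so that C6-O2 could stretch with the character of a carbocation. The departing hydroxyl group was then expected to attack the formyl carbon. Even with this relief the forecaster expected the climb to be of the kind it thought usual for four-centre eliminations that give cumulenes.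

On the geometry, the forecaster judged that C6-O2 should be substantially broken at the transition state, because the tertiary centre would carry the charge. The forecaster assumed that the oxygen would need to be anchored on C9 for C1-C9 to let go, and it therefore expected a C9-O2 distance not much beyond that of the finished acid. With both bonds to oxygen pictured in this state, and with products expected to stand above the reactant in energy, the forecaster concluded that the transition state would be late.

The energies are electronic energies at B3LYP-D3/TZVP in the gas phase, each side as the set optimised it, each molecule on its own: the energies and the saddle point come from the RGD1 data set, which assigned the saddle point to this reaction with a trained classifier and reports no path followed from it at a DFT level. Ours are the bond orders (Wiberg, IAO basis) and the IAO charges, at B3LYP-D3(BJ)/def2-SVP on the set's geometries.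

The geometry of the four-membered ring comes before the energies. For the new bond to oxygen, the optimised saddle point has C9-O2 measuring 1.63 Å at the transition state, and the forecast of 1.55 Å for C9-O2 came out 0.08 Å too short, which counts as a hit. The bond from the tertiary carbon to oxygen appears there as C6-O2 measuring 2.15 Å. The forecast of 2.00 Å for C6-O2 came out 0.15 Å too short, which counts as a hit. The third member of the set, the carbon-carbon bond to the formyl group, is found as C1-C9 measuring 1.62 Å.

Lengths of bonds between different elements are awkward to set against one another, and the bond orders offer a common scale. The analysis shows C9-O2 with a bond order of 0.64 and C6-O2 with a bond order of 0.25. Between the two breaking bonds, the bond order of C6-O2 at the transition state, 0.25, is smaller than that of C1-C9, 0.75. The bond that becomes part of the allene is characterised by C6-C1 with a bond order of 1.18 at the transition state.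

Each bond order can also be expressed as a share of that bond's own change between reactant and product. For the two bonds to oxygen, C9-O2 stands at 57% of its change in bond order, and C6-O2 stands at 74% of its change in bond order. For the carbon-carbon bond, C1-C9 stands at 26% of its change in bond order. At the transition state, C1-C9 is less advanced than C9-O2, and at the transition state, C1-C9 is less advanced than C6-O2. These statements describe the one structure at the saddle point and say nothing about events in time. Over the whole set, on average the three forming and breaking bonds stand at 52% of their change in bond order at the transition state. As to where the saddle point stands between the two sides, the blind forecast that the transition state would be late does not hold: this is a central transition state.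

The energies remain. Between reactant and products the data set gives a reaction energy that comes to 21.3 kcal/mol. For the back reaction, allene and acid face a 42.3 kcal/mol reverse barrier above the separate products. In the forward direction the computed result is a barrier above the reactant that comes to 63.5 kcal/mol; the blind forecast of 75.0 kcal/mol for the barrier came out 11.5 kcal/mol too high.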